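In `C[CH:7](N)[NH:1][CH:9](C)[CH:3](C)O>>C/[C:7](N)=[NH+:1]\[CH-:9]C.C[CH2:3]O` the bonds that have to be made and broken are three: C3-H7 forms, while C3-C9 and C7-H7 break. A class means here the same pattern of bonds that form, break or change their order, between the same elements; its members are steps of two public data sets, computed anew. The reactant is a single open-chain molecule, and four of its heavy atoms, C7, N1, C9 and C3, are joined in that sequence. Neither the reactant nor either product contains a ring. C7 carries a methyl group, an amino group, the hydrogen H7 and N1, so this carbon is bonded to two nitrogen atoms. N1 is a neutral secondary amine nitrogen: it bears one hydrogen and is bonded to C7 and C9. C9 carries a methyl group, one hydrogen, N1 and C3. C3 is the carbon of a secondary alcohol: it carries a methyl group, a hydroxyl group, one hydrogen and C9. The reactant as drawn has no formal charges. H7 is transferred between two carbons that are not bonded to each other, since N1 and C9 stand between C7 and C3. The molecule is divided at C3-C9, which places C7, N1 and C9 in one product and C3 in the other. C7-N1 rises to a double bond. The nitrogen product is neutral overall but is drawn with two formal charges: N1 is positive and retains its hydrogen, and C9 is a negative carbon bearing its methyl group and one hydrogen. The other product is ethanol, in which C3 bears the former H7 where it once bore C9.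
Geometries from B3LYP-D3(BJ)/def2-SVP; on them electronic energies in the gas phase, barriers from the minimum at the reactant end of the path. At B3LYP/def2-SVP this step's barrier is 76.1 kcal/mol, at B3LYP-D3(BJ)/def2-SVP 76.6 kcal/mol: a move by +0.5 kcal/mol. The class's own record, 79 steps computed alike: a median move of -0.2 kcal/mol, eight of ten from -0.6 kcal/mol to +0.7 kcal/mol: this step lies inside that span. A small median move, -0.2 kcal/mol: what counts on a next step of this class computed alike is the allowance, 0.9 kcal/mol around the barrier at B3LYP/def2-SVP with the median added: it held in eight of ten or more of these steps. For this step the sum is 75.9 kcal/mol and the barrier at B3LYP-D3(BJ)/def2-SVP 76.6 kcal/mol: 0.7 kcal/mol apart, within the allowance; taken as it is, the barrier at B3LYP/def2-SVP misses that at B3LYP-D3(BJ)/def2-SVP by 0.5 kcal/mol; this step is itself among the 79 steps counted. On the same geometries the more reliable ωB97M-V/def2-TZVP gives this step a barrier of 88.8 kcal/mol.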